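`C[C:4](C)=[S+:7][O-:2].COC(=O)[C:8](OC(C)=O)=[CH2:5]`

Here are the bonds that have to be made, C4-C5 and O2-C8, in this reaction: `C[C:4](C)=[S+:7][O-:2].COC(=O)[C:8](OC(C)=O)=[CH2:5]>>COC(=O)[C@@:8]1(OC(C)=O)[O:2][S:7][C:4](C)(C)[CH2:5]1`. What do you see on the left? One reactant, `C[C:4](C)=[S+:7][O-:2]`, has C4 carrying two methyl groups and a double bond to S7. S7 bears a formal plus charge and is joined to O2, which bears a formal minus charge. The other reactant, `[CH2:5]=[C:8](OC(C)=O)C(=O)OC`, is an alkene: C5 is a bare methylene end, and C8 carries an acetoxy group and a methyl ester group. What happens to the double bonds? C4-S7 drops to a single bond, and C5-C8 drops to a single bond. Which end goes to which? C4 bonds to C5, and O2 bonds to C8, so the chain C4, S7, O2 and the two alkene carbons close up. Does anything leave? No: every atom of both reactants stands in the product. Now count round `COC(=O)[C@:8]1(OC(C)=O)[CH2:5][C:4](C)(C)[S:7][O:2]1`: C8, O2, S7, C4, C5 and back to C8, a ring of five atoms as drawn. The formal charges on S7 and O2 are gone, C4 keeps its two methyl groups, and C8 now holds O2, C5, the acetoxy group and the ester group. And the saddle point between these structures? It is exo, with the carbonyl group of the methyl ester s-cis to the C5-C8 double bond, and at the transition state the reacting atoms form a ring of five atoms.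

No structure was relaxed in a solvent: each number there rests on single points at the gas-phase geometries and is set against the gas phase; energies are electronic, at B3LYP-D3(BJ)/def2-SVP, the barrier counted from the complex of the two partners; 0.5 kcal/mol or less counts as about the same. For this step the calculation finds a barrier of 20.8 kcal/mol in the gas phase. In acetonitrile the conductor-like model lowers the barrier by 0.9 kcal/mol and SMD lowers it by 1.4 kcal/mol. Look again at the product as drawn: O2 now links S7 to C8, and C5 links C4 to C8. In toluene the conductor-like model lowers the barrier by 0.5 kcal/mol and SMD lowers it by 1.0 kcal/mol: the first counts as about the same as in the gas phase. In the conductor-like model the barrier comes out about the same in acetonitrile and in toluene: 0.4 kcal/mol apart. Note that S7 stays bonded to both C4 and O2 from reactant to product. By charge is meant the IAO charge. The labelled atoms are C4 and S7 of the double bond in the one reactant, O2 on S7, and the two alkene carbons C5 and C8; at them C4-C5 and O2-C8 form, and C4-S7 and C5-C8 drop to single bonds. Signs aside, the labelled atoms bear 0.29 e less charge at the transition state than at the reactant end of the path. Of every 100 steps computed alike whose labelled atoms bear over 0.10 e less charge, signs aside, at the transition state, acetonitrile in the conductor-like model lowers the barrier in 31, leaves it about the same in 36 and raises it in 33: this step is one of the 31 with the lower barrier; in SMD acetonitrile lowers this step's barrier. On the same geometries the more reliable ωB97M-V/def2-TZVP gives this step a gas-phase barrier of 28.6 kcal/mol.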